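Notes to self on the fragmentation of `N#CC(=O)C=O`. Start with what the drawing shows. With labels it is `N#C[C:5](=[O:9])[CH:7]=[O:8]`. C5 is a ketone carbon: it carries the carbonyl oxygen O9, a cyano group on one side and the formyl carbon C7 on the other. C7 carries H7 and the carbonyl oxygen O8. Two carbonyl groups therefore sit next to each other, joined through C7-C5, and the aldehyde hydrogen H7 is two bonds away from C5 and three from O9.

The whole step reads `N#C[C:5](=[O:9])[CH:7]=[O:8]>>[N-]=C=[C+:5][OH:9].[O+:8]#[C-:7]`. On the product side the former H7 is bonded to O9, and C7 with O8 has left as carbon monoxide, `[C-:7]#[O+:8]`. The other fragment is `[N-]=C=[C+:5][OH:9]`, which keeps the cyano carbon and nitrogen, C5 and the new hydroxyl group. Reading off the bonds: O9-H7 forms, C7-C5 breaks and C7-H7 breaks. C5-O9 drops to a single bond in the drawing, C7-O8 rises to a triple bond, the bond from C5 to the cyano carbon rises to a double bond and the cyano C-N bond drops to a double bond. At the saddle point four of the five named atoms form a ring, and among those five atoms one bond that changes lies outside that ring.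

The saddle point and the minima on both sides of it were optimised at B3LYP-D3(BJ)/def2-SVP in the gas phase. The other levels are single points on those same geometries.

Questions to keep open while reading the numbers. How high is the barrier for pushing out carbon monoxide while H7 moves to O9? How far does that number differ when the dispersion term is left off? How far does it differ at a different functional with a triple-zeta basis set?

Convention before any energy: unless something else is named, an energy here is an electronic energy at B3LYP-D3(BJ)/def2-SVP in the gas phase, and a barrier is counted from the minimum at the reactant end of the path.

Shifts before absolute values, taking the level without the dispersion term to begin with. In the calculation, going from B3LYP-D3(BJ)/def2-SVP to B3LYP/def2-SVP//B3LYP-D3(BJ)/def2-SVP, in electronic energy in the gas phase, moves the barrier, counted from the minimum at the reactant end of the path, by 0.6 kcal/mol, which counts as about the same. For the remaining level, going from B3LYP-D3(BJ)/def2-SVP to ωB97M-V/def2-TZVP//B3LYP-D3(BJ)/def2-SVP, in electronic energy in the gas phase, moves the barrier, counted from the minimum at the reactant end of the path, by 0.5 kcal/mol, which counts as about the same.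

Now the barriers themselves, same order of levels. For this saddle point, the barrier in electronic energy above the minimum at the reactant end of the path in the gas phase, always with the saddle point and the minima on both sides as optimised at B3LYP-D3(BJ)/def2-SVP, comes to 55.4 kcal/mol at B3LYP-D3(BJ)/def2-SVP, 54.8 kcal/mol at B3LYP/def2-SVP and 54.8 kcal/mol at ωB97M-V/def2-TZVP.

Reaction energies get their own paragraph. The geometry's own level yields a 45.0 kcal/mol reaction energy in electronic energy between the minima at the two ends of the path at B3LYP-D3(BJ)/def2-SVP in the gas phase. Next in the series comes a 44.0 kcal/mol reaction energy in electronic energy between the minima at the two ends of the path at B3LYP/def2-SVP//B3LYP-D3(BJ)/def2-SVP in the gas phase. The series closes with a 37.8 kcal/mol reaction energy in electronic energy between the minima at the two ends of the path at ωB97M-V/def2-TZVP//B3LYP-D3(BJ)/def2-SVP in the gas phase.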